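`C/[CH:8]=[CH:3]/[CH:7]=[CH2:2].N#C/[CH:1]=[CH:9]/C#N`

When the group on C8 of a diene is a trifluoromethyl group in place of a methyl group, what happens to the barrier of the ring closure with `N#C/C=C/C#N`?

The two reactions are the methyl member, `C/[CH:8]=[CH:3]/[CH:7]=[CH2:2].N#C/[CH:1]=[CH:9]/C#N>>C[C@H:8]1[CH:3]=[CH:7][CH2:2][C@H:1](C#N)[C@H:9]1C#N`, and the trifluoromethyl member, `FC(F)(F)/[CH:8]=[CH:3]/[CH:7]=[CH2:2].N#C/[CH:1]=[CH:9]/C#N>>N#C[C@@H:1]1[CH2:2][CH:7]=[CH:3][C@@H:8](C(F)(F)F)[C@H:9]1C#N`. Each joins the terminal carbon C2 of the diene to C1 of the partner, and C8 to C9. A ring of six atoms closes through C1, C2, C7, C3, C8 and C9. Two bonds form, C2-C1 and C8-C9. C7-C3 rises to a double bond, while C2-C7, C3-C8 and C1-C9 each drop to a single bond.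

Where does the change sit? The varied group hangs on C8, an atom that gains a bond in this step. C2, at the other end of the diene, carries only hydrogen. Everything else in the two reactions is identical. Three things are open. How high is each barrier? Do the two new bonds keep the same relation to each other in both transition states? And what charge sits on C8 and on C9, the atoms joined by the new bond next to the group?

Energies come first. What follows is electronic energy at ωB97M-V/def2-TZVP on geometries from B3LYP-D3(BJ)/def2-SVP in the gas phase wherever nothing else is named, with each barrier counted from the separated molecules. Across this one substitution, from the methyl member to the trifluoromethyl member the barrier in electronic energy above the separated molecules at ωB97M-V/def2-TZVP//B3LYP-D3(BJ)/def2-SVP in the gas phase goes up by 3.6 kcal/mol, from 14.8 kcal/mol to 18.4 kcal/mol.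

Now the transition states, beginning with the new bond at the substituted carbon and its counterpart at the other end of the diene. By bond order is meant the Wiberg bond order in the IAO basis, by charge the IAO charge, at B3LYP-D3(BJ)/def2-SVP. Does C8-C9 stand apart from C2-C1 in either member? At the transition state of the methyl member, C2-C1 and C8-C9 are about equally far along, and at the transition state of the trifluoromethyl member, C2-C1 and C8-C9 are about equally far along. As to the place on the path, the transition state is early in both members. What of the remaining measures at the saddle point? The two members are about the same in the mean share of their change in bond order that the two forming bonds have made, the charge on C2, the charge on C1 and the synchronicity, all at the transition state.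

That leaves the two atoms of the bond beside the group. On the substituted carbon itself, the charge on C8 at the transition state of the methyl member, -0.07 e, is more positive than that at the transition state of the trifluoromethyl member, -0.16 e. Its partner C9 holds -0.17 e on C9 at the transition state of the methyl member, set against -0.15 e on C9 at the transition state of the trifluoromethyl member.

Where does each reaction end? Both finish at a six-membered ring with one double bond, between C7 and C3, and with the two cyano groups on C1 and C9. The reaction energy in electronic energy between the separate, relaxed molecules of the two sides at ωB97M-V/def2-TZVP//B3LYP-D3(BJ)/def2-SVP in the gas phase for the methyl member, -48.3 kcal/mol, is lower than that for the trifluoromethyl member, -46.7 kcal/mol.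

One question remains: does the order of the two barriers stay the same at the level used for the geometries themselves? The barrier in electronic energy above the separated molecules at B3LYP-D3(BJ)/def2-SVP in the gas phase for the trifluoromethyl member, 12.0 kcal/mol, is higher than that for the methyl member, 9.5 kcal/mol.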